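`C[N-:6][N+:7]#[C:1]C(F)(F)F.COC(=O)[CH:8]=[CH2:3]`

Start with the ring: at the saddle point the reacting atoms N6, N7, C1, C3 and C8 make a ring of five atoms, and the step as drawn is `C[N-:6][N+:7]#[C:1]C(F)(F)F.COC(=O)[CH:8]=[CH2:3]>>COC(=O)[C@H:8]1[N:6](C)[N:7]=[C:1](C(F)(F)F)[CH2:3]1`.

The step drawn here, read from left to right, is a 1,3-dipolar cycloaddition of a nitrile imine to an alkene.

Now the partners, one at a time. The nitrile imine is `C[N-:6][N+:7]#[C:1]C(F)(F)F`. Read along its chain: a methyl group sits on N6, which carries the formal negative charge; next comes N7, which carries the formal positive charge; then C1, joined to N7 by a triple bond as drawn. C1 bears the trifluoromethyl group. So both ends of this three-atom chain carry a substituent, and the middle atom N7 carries none.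

The alkene is `[CH2:3]=[CH:8]C(=O)OC`, methyl acrylate. Its two carbons differ. C3 is the methylene end, with two hydrogens and no other group. C8 has one hydrogen and the methyl ester group, attached through the carbonyl carbon.

Which atom meets which: C3, the methylene end, goes to C1, the carbon with the trifluoromethyl group. C8, the carbon with the ester group, goes to N6, the nitrogen with the methyl group. Two new bonds, then: C1-C3 forms and N6-C8 forms. No bond breaks in this step. C1-N7 drops to a double bond, the triple bond of the drawing becoming the carbon-nitrogen double bond of the product. C3-C8 drops to a single bond. N6-N7 is drawn as a single link on both sides.

The product is `COC(=O)[C@@H:8]1[CH2:3][C:1](C(F)(F)F)=[N:7][N:6]1C`. Go round its ring: C8, N6, N7, C1, C3 and back to C8, five atoms, with the two nitrogens next to each other. N6 keeps its methyl group and is now bonded to C8 as well. C1 keeps the trifluoromethyl group. C8 keeps the ester group and its hydrogen, and it is a stereocentre as drawn. C3 is a methylene carbon between C1 and C8. The formal charges on N6 and N7 are gone from the drawing.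

Counted from the complex of the two partners, the energies are electronic, at B3LYP-D3(BJ)/def2-SVP in the gas phase; how far a bond has come is measured by the share made of its change in Wiberg bond order from end to end of the path. 4.7 kcal/mol is the barrier, -60.4 kcal/mol the reaction energy. The saddle point in numbers: C1-C3 2.33 Å (bond order 0.24) and N6-C8 2.54 Å (bond order 0.14). 19%: so far, on the mean, the two forming bonds have come at the saddle point; over 273 steps of the class, computed alike, the median is 23%, and the middle eight tenths run from 19% to 26%: this step lies at the lower edge of that span, within a point of its end. Halved at the median of their reaction energies, -56.0 kcal/mol, these steps show a median of 22% at the saddle points of the more downhill half and of 25% in the other half: in this class the bonds have come less far at the saddle points of the more downhill steps; this step is of the more downhill half. Taken class by class, 87 classes computed alike: the classes' saddle points lie at a median of 27% in the third with the most downhill median reaction energies (-107.9 kcal/mol to -31.5 kcal/mol), 39% in the middle third, 51% in the third at the uphill end (-9.5 kcal/mol to +39.7 kcal/mol); this step's class, at -56.0 kcal/mol, belongs to the first third; for related steps textbooks know this direction, the more downhill the earlier the saddle point, as the Hammond postulate. A next step of this step's class has 4 points to allow for around the class's median: eight of ten or more of its steps keep within that; less far the more downhill that next step is.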